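Look at the drawing with me: `C[NH:3][C:2](=[O:9])/[CH:6]=[CH:4]/O>>C[NH:3][CH:4](O)[CH:6]=[C:2]=[O:9]`. What sits at the reacting atoms? C2 is a carbonyl carbon, double-bonded to O9 and singly bonded to N3. N3 carries a methyl group and a hydrogen, and this end of the molecule is a secondary amide. Next to C2 stands C6, which carries one hydrogen and a double bond to C4. C4 bears a hydroxyl group, and the reactant is an enol as well as an amide. In this step, as in every member of its class, a carbon-nitrogen bond forms, a carbon-nitrogen bond breaks, a carbon-carbon single bond becomes a double bond and a carbon-carbon double bond becomes a single bond; the members are steps that start from one molecule, all from two public data sets and recomputed here. For the class it counts which bonds change and which of them share an atom, nothing else in the molecule; no member has more than 9 non-hydrogen atoms.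

Which bonds are these here? Read them off the labels. C4-N3 forms and N3-C2 breaks. C4-C6 drops to a single bond and C6-C2 rises to a double bond. What shape do the reacting atoms take at the saddle point? N3, C2, C6 and C4 form a ring there, and O9 lies outside it. What is new in the product? It is a ketene: C2 now bears two neighbours, C6 and O9, with a double bond to each. C4 now bears N3 beside its hydroxyl group, and N3 bears C4 in place of C2.

In this class one molecule passes through the saddle point; its barriers here are measured from the minimum at the reactant end of the path, at B3LYP-D3(BJ)/def2-SVP, gas phase, on that level's own geometries and harmonic frequencies. Vibrations keep half a quantum each even at absolute zero: the zero-point energy; its change on the way to the saddle point goes into the barrier. This step's barrier: 43.2 kcal/mol in electronic energy, 42.5 kcal/mol with zero-point energy; the correction is -0.7 kcal/mol. Over 165 counted steps of the class: a median correction of -1.8 kcal/mol, -2.9 kcal/mol to -1.1 kcal/mol for four in five; this step's correction lies over that range. The rule to carry over: electronic barrier less 1.8 kcal/mol gives the barrier with zero-point energy, within 1.1 kcal/mol for at least four in five counted steps. 43.2 kcal/mol less 1.8 kcal/mol leaves 41.4 kcal/mol; computed: 42.5 kcal/mol; the gap, 1.1 kcal/mol, lies inside the margin; the margin is the longer of that range's two sides from the median, so a step beyond the end nearer the median can still lie inside it.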